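Both reactants are built on a five-membered carbon ring with two double bonds. The cyclopentyl member is drawn as `C[C@@:3]1([CH:7]=O)[CH:9]=[CH:4][CH:5]=[C:1]1C1CCCC1>>C[C:3]1=[C:1](C2CCCC2)[CH:5]=[CH:4][C@H:9]1[CH:7]=O`. C3 is quaternary: it bears a methyl group and a formyl group, whose carbon is C7, and its ring neighbours are C9 and C1. The second member is `C[C@:3]1([CH:7]=O)[CH:9]=[CH:4][CH:5]=[C:1]1C(=O)C(F)(F)F`, and the two differ in one place, the group on C1, which is cyclopentyl in one and trifluoroacetyl in the other. That group therefore stands next to C3, the atom that gives up the formyl group, and on the far side of C3 from C9, the atom that receives it. As drawn, C7-C9 forms and C7-C3 breaks, and the methyl group stays on C3. In the ring, C3-C1 rises to a double bond and C4-C5 rises to a double bond; C9-C4 drops to a single bond and C5-C1 drops to a single bond.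

From the structures alone, the forecaster pictured the migrating formyl group as an acceptor of density from the filled pi system of the diene. The forecaster reasoned that a richer diene should make that donation easier and lower the barrier. It expected the cyclopentyl group to leave the diene slightly richer, and it expected the trifluoroacetyl group to drain the diene. The forecaster argued that conjugation with the ring would anchor the trifluoroacetyl reactant more firmly than its transition state. The forecaster concluded that the cyclopentyl member would have the lower barrier by a definite gap.

Unless something else is named, an energy here is an electronic energy at ωB97M-V/def2-TZVP on geometries from B3LYP-D3(BJ)/def2-SVP in the gas phase, and a barrier is counted from the reactant at its lowest located minimum. On the direction of the effect, the blind forecast that the cyclopentyl member would have the lower barrier does not hold: the barrier in electronic energy above the reactant at its lowest located minimum at ωB97M-V/def2-TZVP//B3LYP-D3(BJ)/def2-SVP in the gas phase for the trifluoroacetyl member, 14.6 kcal/mol, is lower than that for the cyclopentyl member, 15.8 kcal/mol. The blind forecast of 2.0 kcal/mol for the gap by which the cyclopentyl member would lie below the other, both barriers taken in electronic energy above the reactant at its lowest located minimum at ωB97M-V/def2-TZVP//B3LYP-D3(BJ)/def2-SVP in the gas phase, came out 3.2 kcal/mol too large. Set side by side, the barrier in electronic energy above the reactant at its lowest located minimum at ωB97M-V/def2-TZVP//B3LYP-D3(BJ)/def2-SVP in the gas phase of the trifluoroacetyl member lies 1.2 kcal/mol below that of the cyclopentyl member.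

The two transition states are the next thing to examine. The charges are IAO charges and the bond orders are of Wiberg's kind, in the IAO basis, at B3LYP-D3(BJ)/def2-SVP. The varied group stands next to C3. The breaking bond at that atom is the one to ask about now. C7-C3 at the transition state of the trifluoroacetyl member, 1.93 Å, is longer than that bond at the transition state of the cyclopentyl member, 1.84 Å. Turning to the forming bond at C9, C7-C9 at the transition state of the trifluoroacetyl member, 1.90 Å, is longer than that bond at the transition state of the cyclopentyl member, 1.83 Å. Within the cyclopentyl member, C7-C9 at the transition state of the cyclopentyl member, 1.83 Å, and C7-C3, 1.84 Å, are about the same, and C7-C3 and C7-C9 are about equally far along at the transition state of the cyclopentyl member. Within the trifluoroacetyl member, C7-C9 at the transition state of the trifluoroacetyl member, 1.90 Å, and C7-C3, 1.93 Å, are about the same. Along the path as a whole, the transition state is central in both members.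

The charges on the three carbons that exchange bonds can be read member by member. At the migrating carbon, the charge on C7 at the transition state of the cyclopentyl member, 0.26 e, and that at the transition state of the trifluoroacetyl member, 0.28 e, are about the same. At the atom that gives up the formyl group, the charge on C3 at the transition state of the cyclopentyl member, 0.01 e, is more negative than that at the transition state of the trifluoroacetyl member, 0.05 e. The receiving atom shows C9 with a charge of -0.15 e at the transition state of the cyclopentyl member beside C9 with a charge of -0.13 e at the transition state of the trifluoroacetyl member.

There remains the end point of the step. For the whole shift, the reaction energy in electronic energy between the separate, relaxed molecules of the two sides at ωB97M-V/def2-TZVP//B3LYP-D3(BJ)/def2-SVP in the gas phase for the cyclopentyl member, -0.1 kcal/mol, and that for the trifluoroacetyl member, 0.8 kcal/mol, are about the same. A second pair of barriers comes from the method behind the geometries, where the barrier in electronic energy above the reactant at its lowest located minimum at B3LYP-D3(BJ)/def2-SVP in the gas phase for the cyclopentyl member, 15.0 kcal/mol, and that for the trifluoroacetyl member, 14.4 kcal/mol, are about the same.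

Does the C7-C9 distance at the transition state go along with the barrier here?

In this pair the lower barrier in electronic energy above the reactant at its lowest located minimum at ωB97M-V/def2-TZVP//B3LYP-D3(BJ)/def2-SVP in the gas phase goes with the longer C7-C9 distance at the transition state.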